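What does this imidate turn into, bond by bond, and what sits at the atoms that react?

Start with the groups on the reacting atoms, read off the reaction as drawn: `Fc1ccc(/[CH:4]=[CH:3]\[CH2:2][O:5][C:8](C(F)(F)F)=[NH:7])cc1>>Fc1ccc([C@H:4]([NH:7][C:8](C(F)(F)F)=[O:5])[CH:3]=[CH2:2])cc1`.

As drawn, from left to right, this step is a [3,3]-sigmatropic rearrangement of an allylic imidate to an amide (the Overman type).

On the left stands `[NH:7]=[C:8]([O:5][CH2:2]/[CH:3]=[CH:4]\c1ccc(F)cc1)C(F)(F)F`. C8 is the imidate carbon: it carries a trifluoromethyl group, a double bond to N7 and a single bond to O5, and N7 carries one hydrogen. O5 links C8 to C2, a methylene carbon. C2 is bonded to C3, and C3 is joined by a double bond to C4. C4 carries one hydrogen and a phenyl ring with a fluorine para to the point of attachment. As drawn, that ring and C2 stand on the same side of the double bond between C3 and C4.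

On the right stands `[CH2:2]=[CH:3][C@@H:4]([NH:7][C:8](=[O:5])C(F)(F)F)c1ccc(F)cc1`, an amide. C8 is its carbonyl carbon, O5 its carbonyl oxygen and N7 its nitrogen, which carries one hydrogen. C4 is a stereocentre, and its four partners are N7, C3, the fluorophenyl ring and a hydrogen. C3 and C2 make up a vinyl group on C4, with C2 as its methylene end.

N7-C4 is the new bond, and it joins the imidate nitrogen to the carbon that bears the ring. O5-C2 breaks, and C2 has no oxygen on the product side. C8-O5 rises to a double bond, and N7-C8 drops to a single bond. C2-C3 rises to a double bond, and C3-C4 drops to a single bond.

Reaction energies are differences between the reactant and the product, each at its lowest located minimum; both levels are run on one set of geometries, from B3LYP-D3(BJ)/def2-SVP; all energies are electronic energies in the gas phase.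

From B3LYP-D3(BJ)/def2-SVP to ωB97M-V/def2-TZVP this step's reaction energy goes from -15.8 kcal/mol to -15.3 kcal/mol; the shift is +0.5 kcal/mol.

In this class, with 279 steps counted, the median shift is +2.6 kcal/mol and eight of ten fall between +0.6 kcal/mol and +4.7 kcal/mol; this step is among those counted and lies under that span.

With a further step of this class in hand, add 2.6 kcal/mol to the value at B3LYP-D3(BJ)/def2-SVP, and the result estimates that step's reaction energy at ωB97M-V/def2-TZVP, allowing 2.1 kcal/mol, that span's farthest reach from its median; what the margin covers is the shift's spread among the counted steps, not the error of either level.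

Applied to this step, the rule turns -15.8 kcal/mol into -13.2 kcal/mol (plus 2.6 kcal/mol), against -15.3 kcal/mol at ωB97M-V/def2-TZVP; the difference, 2.1 kcal/mol, is inside the margin; a step beyond the span's end nearer the median can still lie inside the margin, which is the span's longer side.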